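The acetoxy member is drawn as `C=CC[N+:7](=[CH2:1])[O-:8].CC(=O)O[CH:3]=[CH2:6]>>C=CC[N:7]1[CH2:1][CH2:6][C@@H:3](OC(C)=O)[O:8]1`, and the cyclopropyl member as `C=CC[N+:7](=[CH2:1])[O-:8].C1CC1[CH:3]=[CH2:6]>>C=CC[N:7]1[CH2:1][CH2:6][C@H:3](C2CC2)[O:8]1`. The pair shown is made of two reactions of a single class: from left to right as drawn, a 1,3-dipolar cycloaddition of a nitrone to an alkene each time.

Both members share one left-hand partner, `C=CC[N+:7](=[CH2:1])[O-:8]`: a nitrone in which N7 carries a formal positive charge, a double bond to the methylene carbon C1, an allyl group and O8, which carries a formal negative charge. The other molecule on the left-hand side is a monosubstituted alkene with the double bond C6-C3, C6 being its unsubstituted methylene end: `[CH2:6]=[CH:3]OC(C)=O` in the acetoxy member, `[CH2:6]=[CH:3]C1CC1` in the cyclopropyl member. The right-hand side of each reaction is one neutral molecule, `C=CC[N:7]1[CH2:1][CH2:6][C@@H:3](OC(C)=O)[O:8]1` in the acetoxy member and `C=CC[N:7]1[CH2:1][CH2:6][C@H:3](C2CC2)[O:8]1` in the cyclopropyl member, built on a saturated five-membered ring that runs N7, C1, C6, C3, O8 and back to N7. Two bonds form, C1-C6 and O8-C3. C1-N7 drops to a single bond, and C6-C3 drops to a single bond. The group that is changed is the substituent on C3: an acetoxy group, bound through its ester oxygen, in the acetoxy member, and a cyclopropyl group, bound through a ring carbon, in the cyclopropyl member. On each side of both reactions it sits directly on C3, an atom whose bonds change.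

Only the level changes; the reaction energies stay electronic and in the gas phase; reactants and products keep the structures optimised at B3LYP-D3(BJ)/def2-SVP, at whichever level their energy is computed; both reaction energies are defined alike: the difference between the separate, relaxed molecules of the two sides, with the left-hand side subtracted; a difference of 1.0 kcal/mol or less is too close to call; above that, the lower reaction energy is the more negative or less positive one. The acetoxy member has a reaction energy of -37.7 kcal/mol at B3LYP-D3(BJ)/def2-SVP, the cyclopropyl member one of -32.2 kcal/mol; the two differ by 5.5 kcal/mol, with the acetoxy member the lower. The acetoxy member's reaction energy at ωB97M-V/def2-TZVP amounts to -41.5 kcal/mol, the cyclopropyl member's to -36.3 kcal/mol: the acetoxy member is lower in reaction energy by 5.2 kcal/mol. The difference, the cyclopropyl member's reaction energy less the acetoxy member's, is itself a reaction energy: that of a formal exchange, the cyclopropyl member's reaction run forwards and the acetoxy member's run backwards. Between B3LYP-D3(BJ)/def2-SVP and ωB97M-V/def2-TZVP the shifts in reaction energy are -3.8 kcal/mol for the acetoxy member, -4.1 kcal/mol for the cyclopropyl member; the difference was +5.5 kcal/mol and becomes +5.2 kcal/mol: a change of 0.3 kcal/mol. The count for this class covers 278 pairs built from 342 reactions: a pair's difference changes by a median of 0.8 kcal/mol, against 3.6 kcal/mol for a reaction energy alone, both as sizes; in eight pairs out of ten the change is 1.7 kcal/mol or less; ranking is possible at B3LYP-D3(BJ)/def2-SVP for 191 pairs: at ωB97M-V/def2-TZVP the ranking comes out the same in 161, opposite in 1, too close to call in 29; this pair was itself counted. If a further pair from the class is to be judged, the difference at ωB97M-V/def2-TZVP can be put equal to the one at B3LYP-D3(BJ)/def2-SVP, a rule that is off by 1.7 kcal/mol or less eight times out of ten; the ranking is kept in 161 of 191 ranked pairs; single reaction energies are shifted at least twice as much, 3.6 kcal/mol against 0.8 kcal/mol in the median; whether either level is right in itself, these counts do not say. Carried over unchanged, this pair's difference would be off by 0.3 kcal/mol, within the 1.7 kcal/mol allowed; the ranking is the same both times: the acetoxy member lies lower at B3LYP-D3(BJ)/def2-SVP and at ωB97M-V/def2-TZVP.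

How often such an estimate holds was counted on some computed cases of the class; for further cases it may hold less often.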